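`CCO[C@H:3]1[O:4][CH:6]=[C:9]1C`

Groups first. C3 is the ring carbon with the ethoxy group and one hydrogen on it, and it is the only stereocentre drawn. Its ring neighbour C9 carries a methyl group and no hydrogen, and C6 carries one hydrogen. The reaction as drawn: `CCO[C@H:3]1[O:4][CH:6]=[C:9]1C>>CCO/[CH:3]=[C:9](\C)[CH:6]=[O:4]`.

The step drawn here, read from left to right, is a four-electron ring opening of a 2H-oxete.

The reactant, `CCO[C@H:3]1[O:4][CH:6]=[C:9]1C`, has a four-membered ring made of C3, O4, C6 and C9, with a double bond between C6 and C9. O4 is the ring oxygen and links C3 to C6, so C3 bears two oxygens: O4 and the ethoxy oxygen. C9 bears C3, C6 and the methyl group. Nothing else on the molecule is involved: the ethyl chain stays on its oxygen, and no hydrogen changes its carbon.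

One bond breaks: O4-C3. No bond forms between atoms that were unbonded, and the other three changes are all between atoms already joined. O4-C6 rises to a double bond, C9-C3 rises to a double bond, and C6-C9 drops to a single bond.

The product, `CCO/[CH:3]=[C:9](\C)[CH:6]=[O:4]`, has no ring and no stereocentre. New in it are an aldehyde group, with C6 bearing O4 as a terminal oxygen, and a double bond from C3 to C9, with the ethoxy oxygen and the methyl group drawn on the same side of it.

Barriers from the reactant at its lowest located minimum, in electronic energy, in the gas phase, on geometries optimised at B3LYP-D3(BJ)/def2-SVP.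

This step's barrier is 12.2 kcal/mol at B3LYP/def2-SVP and 12.0 kcal/mol at B3LYP-D3(BJ)/def2-SVP: it moves by -0.2 kcal/mol.

Its class, 206 steps computed alike, has a median of -0.5 kcal/mol for that change, with eight of ten from -0.9 kcal/mol to 0.0 kcal/mol: this step lies inside that span.

Between B3LYP/def2-SVP and B3LYP-D3(BJ)/def2-SVP the class's median move is small, -0.5 kcal/mol: on a next step of this class computed alike it is the allowance that counts: 0.5 kcal/mol around the barrier at B3LYP/def2-SVP with the median added, as in eight of ten or more of these steps.

Held against this step: the sum, 11.7 kcal/mol, lies 0.3 kcal/mol from the barrier at B3LYP-D3(BJ)/def2-SVP, 12.0 kcal/mol: inside the allowance.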